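`C=C1[CH-:6][C@@H:2](N)[N+:7]1=C`

Student: What does it do to the barrier of this ring opening if the hydrogen on C6 is swapped for a methyl group?

Start with what is drawn. The hydrogen member is `C=C1[CH-:6][C@@H:2](N)[N+:7]1=C`, the methyl member `C=C1[C-:6](C)[C@@H:2](N)[N+:7]1=C`. Each is a four-membered ring. C6 carries the formal negative charge, and N7 carries the formal positive charge as well as a double bond to a methylene group outside the ring. Between them sits C2, which bears the amino group. The fourth ring atom, a carbon, holds another methylene group. In the step, C2-N7 breaks, and C6-C2 rises to a double bond, which leaves an open chain such as `C=[N:7]C(=C)/[CH:6]=[CH:2]/N`. The varied group stands on C6 itself, an atom of the bond that gains double-bond character and a neighbour of the bond that breaks.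

From the structures alone, the forecaster reasoned that a methyl group would push electron density onto a carbon already bearing negative charge, and that this should lift the reactant in energy. It reasoned further that C6 would become an alkene carbon along the way, where an alkyl group should be stabilising. The forecaster thought that the methyl group would have to swing toward the amino group on C2, and it expected this to trim the advantage without cancelling it. The methyl member was therefore expected to have the lower barrier by a small margin.

A word on conventions: what follows is electronic energy at ωB97M-V/def2-TZVP on geometries from B3LYP-D3(BJ)/def2-SVP in the gas phase wherever nothing else is named, with each barrier counted from the minimum at the reactant end of the path. The blind forecast that the methyl member would have the lower barrier does not hold: the barrier in electronic energy above the minimum at the reactant end of the path at ωB97M-V/def2-TZVP//B3LYP-D3(BJ)/def2-SVP in the gas phase for the hydrogen member, 1.7 kcal/mol, is lower than that for the methyl member, 3.0 kcal/mol. On the size of the difference, the blind forecast of 1.5 kcal/mol for the gap by which the methyl member would lie below the other, both barriers taken in electronic energy above the minimum at the reactant end of the path at ωB97M-V/def2-TZVP//B3LYP-D3(BJ)/def2-SVP in the gas phase, came out 2.8 kcal/mol too large. Going from one member to the other, the barrier in electronic energy above the minimum at the reactant end of the path at ωB97M-V/def2-TZVP//B3LYP-D3(BJ)/def2-SVP in the gas phase of the methyl member lies 1.3 kcal/mol above that of the hydrogen member.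

Now the transition states. The group stands on C6. The bond to ask about next is C2-N7, and in the optimised saddle points C2-N7 at the transition state of the hydrogen member, 1.74 Å, and that bond at the transition state of the methyl member, 1.76 Å, are about the same. As for the place on the path, the transition state is early in both members. Where the step ends is the remaining question: the reaction energy in electronic energy between the minima at the two ends of the path at ωB97M-V/def2-TZVP//B3LYP-D3(BJ)/def2-SVP in the gas phase for the methyl member, -51.8 kcal/mol, is higher than that for the hydrogen member, -53.6 kcal/mol. The geometries' own method can be consulted too. There the hydrogen member has a barrier of 1.1 kcal/mol in electronic energy above the minimum at the reactant end of the path at B3LYP-D3(BJ)/def2-SVP in the gas phase for the hydrogen member. The methyl member comes to a barrier of 2.3 kcal/mol in electronic energy above the minimum at the reactant end of the path at B3LYP-D3(BJ)/def2-SVP in the gas phase for the methyl member.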